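Question: how does `C/C(CN)=N/C=O` give up a hydrogen molecule to become `C/C(=C/N)N=C=O`, and where along the path does the cost fall?

Start with the drawn structures, labelled as `C/[C:6](=[N:1]/[CH:3]=O)[CH2:7]N`. The formyl carbon C3 carries a carbonyl oxygen, the hydrogen H3 and the imine nitrogen N1. N1 is doubly bonded to C6, which also bears a methyl group and the methylene carbon C7. C7 carries an amino group and the hydrogen H7. Counting H3, C3, N1, C6, C7 and H7 gives a ring of six reacting atoms at the transition state. Two bonds to hydrogen are given up: C3-H3 breaks and C7-H7 breaks. The new bond H3-H7 forms and leaves as `[H][H]`. In the backbone, C7-C6 rises to a double bond, C6-N1 drops to a single bond, and C3-N1 rises to a double bond, which leaves an isocyanate group on C6 next to an amino-substituted alkene.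

What would one expect from the structures alone? The forecaster reasoned that six electrons moving round a ring of six atoms should pass through a single cyclic transition state with no intermediate. The forecaster pictured H3 as the hydride-like partner and H7 as the proton-like partner. It reasoned that donation from the amino lone pair into the developing double bond would weaken the methylene bond to hydrogen, so that this bond should stretch ahead of the stronger formyl one. The forecaster reasoned that breaking two bonds from carbon to hydrogen at once should be costly, and it expected the amino group and the conjugation of the products to ease that cost somewhat. The forecaster judged that the transition state would stand midway between the two ends.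

Now the path itself. Two conventions apply: what follows is electronic energy at B3LYP-D3(BJ)/def2-SVP in the gas phase wherever nothing else is named, with each barrier counted from the minimum at the reactant end of the path, and bond orders are Wiberg bond orders in the IAO basis and charges are IAO charges. Look at the three bonds to hydrogen at the reactant end of the stretch: 2% into the stretch of the path in which the bonds change, the electronic energy at B3LYP-D3(BJ)/def2-SVP in the gas phase stands at 22.9 kcal/mol above the minimum at the reactant end of the path; H3-H7 is 1.75 Å long (bond order 0.02), C7-H7 is 1.14 Å long (0.84), C3-H3 is 1.13 Å long (0.86).

Next comes the question of where the summit stands. The calculation finds that the transition state lies at 43% of the stretch of the path in which the bonds change. On its position, the blind forecast that the transition state would be central holds: judged by how far the bond changes have come, the transition state is central. The climb comes out as a 46.5 kcal/mol barrier in electronic energy above the minimum at the reactant end of the path at B3LYP-D3(BJ)/def2-SVP in the gas phase. Beside it the calculation gives a 54.4 kcal/mol barrier in electronic energy above the minimum at the reactant end of the path at ωB97M-V/def2-TZVP//B3LYP-D3(BJ)/def2-SVP in the gas phase. On the height, the blind forecast of 60.0 kcal/mol for the barrier in electronic energy above the minimum at the reactant end of the path at B3LYP-D3(BJ)/def2-SVP in the gas phase came out 13.5 kcal/mol too high.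

How do the three bonds to hydrogen share the stretch? The calculation finds that C7-H7 reaches half of its change at 36% of the stretch of the path in which the bonds change, and that C3-H3 reaches half of its change at 43% of that stretch. For the new bond, H3-H7 reaches half of its change at 47% of that stretch. On the sequence, the blind forecast that C7-H7 would change before C3-H3 along the path has the numbers leaning in its favour: they put C7-H7 ahead, though not by enough on every measure for a firm call.

Beyond the summit, the thing to look at is the departing pair of hydrogens and its remaining ties to C7 and C3: 76% into the stretch of the path in which the bonds change, the electronic energy at B3LYP-D3(BJ)/def2-SVP in the gas phase stands at 34.5 kcal/mol above the minimum at the reactant end of the path; H3-H7 is 0.80 Å long (bond order 0.83), C7-H7 is 1.92 Å long (0.08), C3-H3 is 1.82 Å long (0.11).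

On the shape of the whole path, the blind forecast that the path would run in one stage holds: along the path the bonds change in one stage.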